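`C[C:2](C)=[CH:4][CH2:7][O:9][S@@:1](=O)CC#N`

The ring of atoms in which the bonds change at the saddle point has five members, C2, C4, C7, O9 and S1, in the step `C[C:2](C)=[CH:4][CH2:7][O:9][S@@:1](=O)CC#N>>C[C:2](C)([CH:4]=[CH2:7])[S:1](=O)(CC#N)=[O:9]`. The step drawn here, read from left to right, is a [2,3] rearrangement of an allyl sulfinate to an allyl sulfone. The reactant is an open chain. S1 carries a doubly bonded oxygen, a methylene group bearing the cyano group, and O9, and it is a stereocentre as drawn. O9 links S1 to C7, a methylene carbon. C7 is bonded to C4, which bears one hydrogen, and C4 is joined by a double bond to C2, which carries two methyl groups. The C7-O9 bond breaks and the C2-S1 bond forms. C4-C7 rises to a double bond, O9-S1 rises to a double bond, and C2-C4 drops to a single bond. In the product, C2 bears S1, the two methyl groups and a vinyl group made of C4 and C7. S1 now bears two doubly bonded oxygens, one of them O9, and is no longer a stereocentre. Both barriers count from the reactant at its lowest located minimum, at B3LYP-D3(BJ)/def2-SVP in the gas phase, with geometries and harmonic frequencies of that level; in this class one molecule passes through the saddle point. Zero-point energy is what a molecule's vibrations keep at absolute zero; a barrier takes in its change from starting point to saddle point. This step has an electronic barrier of 31.7 kcal/mol; with zero-point energy it stands at 30.1 kcal/mol: a correction of -1.6 kcal/mol. 98 steps counted for the class: a median correction of -1.2 kcal/mol, four in five between -1.5 kcal/mol and -0.9 kcal/mol; this step's correction lies under that range. The rule to carry over: electronic barrier less 1.2 kcal/mol gives the barrier with zero-point energy, within 0.3 kcal/mol for at least four in five counted steps. For this step the median correction gives 30.5 kcal/mol, the computed barrier 30.1 kcal/mol: a gap of 0.4 kcal/mol, outside the margin.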